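Which bonds change in this step, and how high is its barrier: `C1CC(=C([C@H]1O)[C@](OC)([O-:8])[NH2+:2]CCC)C(Nc1c(F)cc(cc1)-c1cccc(OC)c1)=O.c1c[c:6](=[O:3])[nH:9]cc1>>C1C(C(Nc2ccc(-c3cc(ccc3)OC)cc2F)=O)=C([C@@]([OH:8])(OC)[NH:2]CCC)[C@@H](O)C1.c1cc[c:6]([n:9]c1)[OH:3]`?

Let us read the drawing slowly. N2 carries a propyl group and H2, and it bears a plus sign as drawn. It is bonded to a tetrahedral carbon that also holds O8, which bears a minus sign, as well as a methoxy group and a five-membered ring with a carbon-carbon double bond. That ring carries a hydroxyl group and an amide side chain. The pyridone is a six-membered ring in which N9 holds H9 and stands next to C6, and C6 holds O3 as a carbonyl oxygen.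

The drawing shows a proton relay by way of 2-pyridone that turns a zwitterionic tetrahedral adduct into the neutral one.

Two bonds must form, O8-H9 and H2-O3, and two must break, N2-H2 and N9-H9. In the products the former H9 sits on O8 and the former H2 sits on O3.

What could be foreseen from the drawing alone? The forecaster reasoned that O8 would be a very strong base beside an acidic N2. The forecaster expected a strongly downhill step with an early transition state. The forecaster judged that preorganised partners would keep the barrier down. It argued that O8 would be the driving force, so H9 should move first. It expected N9-H9 to be moderately stretched at the transition state. The forecaster reasoned that O3 would then become more basic and pull on H2. H2 should stay mainly on N2 at the saddle, so H2-O3 should remain long.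

Now the calculated structures. For the two bonds that break, the reactant has N2-H2 at 1.05 Å at the reactant end of the path and N9-H9 measuring 1.05 Å in the path's first minimum. For the two bonds that form, compare O8-H9 measuring 0.99 Å at the end of the path and H2-O3 measuring 0.99 Å at the path's product end. Between these two pictures, the optimised structure has 1.18 Å for O8-H9 and 1.40 Å for H2-O3 and 1.13 Å for N2-H2 and 1.32 Å for N9-H9 at the transition state. On N9-H9, the forecast of 1.25 Å for N9-H9 ended up 0.07 Å too short. The guess of 1.50 Å for H2-O3 lay 0.10 Å too long.

Lengths alone give only part of the answer, so we turn to bond orders. GFN2-xTB gave the Wiberg bond orders. For H9, the saddle point has a bond order of 0.39 for N9-H9 in the transition structure beside a bond order of 0.48 for O8-H9. For H2, the pair is a bond order of 0.63 for N2-H2 beside a bond order of 0.25 for H2-O3. In the drawn product, O3-C6 falls to a single bond. The saddle point carries a bond order of 1.36 for O3-C6 in the transition state.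

That leaves the energies. The source of the energies and geometries is OrbMol v2, a neural network potential. The scale is gas-phase electronic energy, from the minimum on the reactant side, if nothing else is said; at the reactant end the molecules form one complex. The calculation finds a barrier of 4.7 kcal/mol. The blind forecast of 3.0 kcal/mol for the barrier proved 1.7 kcal/mol too low. For the step as a whole, there is a -4.7 kcal/mol reaction energy from the first minimum to the last, the products lying together as one complex. The path started from a single initial conformer. The potential was built to copy ωB97M-V in def2-TZVPD. The energy of the saddle point was lowered by three tenths of a kcal/mol, to match DFT on similar steps.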